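The question asks for the path of one reaction step from its reactant end onward: where its transition state lies, how high its barrier stands and what the reaction energy comes to.

The reaction as drawn is `F[C:7][Cl:1].O=[N+]([O-])c1ccc([SiH3:9])cc1>>O=[N+]([O-])c1ccc([SiH2:9][C@H:7](F)[Cl:1])cc1`.

The step drawn here, read from left to right, is an insertion of a singlet carbene into the Si-H bond of a hydrosilane.

At the reactant end stand two molecules, `F[C:7][Cl:1]` and `O=[N+]([O-])c1ccc([SiH3:9])cc1`. One is built around a single carbon, C7, which carries a fluorine atom and the chlorine Cl1 and no hydrogen. The other is a benzene ring with a nitro group on one ring carbon and, on the ring carbon opposite, the silicon Si9. Si9 bears three hydrogen atoms as drawn, one of them named H9.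

Comparing the two sides of the drawing gives the bonds in play. On the left C7 has two bonds, to fluorine and to Cl1; on the right it has four, to fluorine, Cl1, Si9 and H9. Si9 has four bonds on each side: on the left to the ring carbon and three hydrogen atoms, on the right to the ring carbon, two hydrogen atoms and C7. H9 holds one bond on each side, to Si9 on the left and to C7 on the right. So C7-Si9 forms, C7-H9 forms and Si9-H9 breaks: two bonds form and one breaks. As drawn, C7 then carries four different groups and is a stereocentre. The ring and the nitro group are drawn alike on both sides.

The path runs in one stage. Here the level is B3LYP-D3(BJ)/def2-SVP in the gas phase, energies are told in electronic energy and a barrier is measured from the complex of the two partners, save where something else is named. The charges are IAO charges and the bond orders are of Wiberg's kind, in the IAO basis.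

The atoms to watch are C7, Si9 and H9: at 4% of the stretch of the path in which the bonds change, the electronic energy at B3LYP-D3(BJ)/def2-SVP in the gas phase is 3.6 kcal/mol above the complex of the two partners, with C7-Si9 at 3.25 Å (bond order 0.05), C7-H9 at 2.17 Å (0.05), Si9-H9 at 1.49 Å (0.89).

Where along the passage of H9 from Si9 to C7 does the transition state lie? The transition state is reached at 77% of the stretch of the path in which the bonds change.

What does it cost to bring C7, Si9 and H9 to that point? The calculation gives the step a barrier that comes to 8.0 kcal/mol in electronic energy above the complex of the two partners at B3LYP-D3(BJ)/def2-SVP in the gas phase, next to a barrier that comes to 13.6 kcal/mol in electronic energy above the complex of the two partners at ωB97M-V/def2-TZVP//B3LYP-D3(BJ)/def2-SVP in the gas phase.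

How far have C7-Si9, C7-H9 and Si9-H9 changed at that point? The three forming and breaking bonds have made 70% of their change in bond order at the transition state, on average: by that measure (under 40% early, over 60% late) it is late; where it lies on the way, in per cent of the stretch, is another measure.

The bond to look at next is Si9-H9: at 100% of the stretch of the path in which the bonds change, the electronic energy at B3LYP-D3(BJ)/def2-SVP in the gas phase is 7.4 kcal/mol below the complex of the two partners, with C7-Si9 at 2.58 Å (bond order 0.76), C7-H9 at 1.09 Å (0.92), Si9-H9 at 2.49 Å (0.01).

The path goes on beyond the point at 100% of that stretch: the energy there is still 60.4 kcal/mol above the minimum at the product end of the path.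

The step as a whole has a reaction energy of -67.8 kcal/mol in electronic energy between the minima at the two ends of the path at B3LYP-D3(BJ)/def2-SVP in the gas phase.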